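The ethyl member: `CC[C@H:5]([CH:7]=[CH2:8])[N+:2](C)(C)[O-:1]>>CC/[CH:5]=[CH:7]/[CH2:8][O:1][N:2](C)C`
The ethoxycarbonyl member: `CCOC(=O)[C@@H:5]([CH:7]=[CH2:8])[N+:2](C)(C)[O-:1]>>CCOC(=O)/[CH:5]=[CH:7]/[CH2:8][O:1][N:2](C)C`
Each of the two reactions drawn here, read from left to right, is a [2,3]-Meisenheimer rearrangement of an allylic amine oxide.

The single change between the two structures is the group on C5: the ethyl member carries an ethyl group there, and the ethoxycarbonyl member carries an ethyl ester, bonded to C5 through its carbonyl carbon. Everything else in the reactants is common to both. Each reactant is a tertiary amine oxide: N2 has a positive formal charge and bears two methyl groups, the negatively charged O1, and C5. C5 is a stereocentre, with one hydrogen, the varied group, N2 and a vinyl group made up of C7 and the terminal methylene C8. In both reactions C8-O1 forms and C5-N2 breaks. C7-C5 rises to a double bond, and C8-C7 drops to a single bond. The varied group is therefore attached directly to a reacting atom, one that loses a bond. Each product is neutral with no formal charges: O1 links C8 to N2, which keeps its two methyl groups. The C7-C5 double bond is drawn trans, and C5 is no longer a stereocentre. In the ethoxycarbonyl member's product, the ester is bonded directly to that double bond.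

No lower barrier is named where the two lie within 1.0 kcal/mol; the kind of energy and the medium stay the same throughout: electronic energy, in the gas phase; a barrier means, for both members, the height above the reactant at its lowest located minimum; each structure is the one optimised at B3LYP-D3(BJ)/def2-SVP, whatever the level of its energy. The barriers at M06-2X/def2-TZVP are 22.5 kcal/mol for the ethyl member and 12.0 kcal/mol for the ethoxycarbonyl member, a gap of 10.5 kcal/mol with the ethoxycarbonyl member as the lower. At ωB97M-V/def2-TZVP one finds a barrier of 21.1 kcal/mol for the ethyl member and of 12.1 kcal/mol for the ethoxycarbonyl member: the ethoxycarbonyl member has the lower barrier, by 9.0 kcal/mol. With the change of level the ethyl member's barrier moves by -1.4 kcal/mol and the ethoxycarbonyl member's by +0.1 kcal/mol; taken as the ethoxycarbonyl member's barrier less the ethyl member's, the gap is -10.5 kcal/mol at M06-2X/def2-TZVP and -9.0 kcal/mol at ωB97M-V/def2-TZVP, a move of 1.5 kcal/mol. Taking the counted pairs of the class together, 196 pairs of 103 reactions, 1.2 kcal/mol is the median size of a barrier's move and 0.3 kcal/mol that of a gap's; eight of ten gaps move by 1.2 kcal/mol or less; of the 130 pairs with a called gap at M06-2X/def2-TZVP the order is the same at ωB97M-V/def2-TZVP for 126, the other way round for none and too close to call for 4; this pair is among those counted. With a further pair of the class in view, take the gap at M06-2X/def2-TZVP as the estimate of the gap at ωB97M-V/def2-TZVP, usually to within 1.2 kcal/mol; the barriers themselves move at least twice as far: 1.2 kcal/mol in the median against 0.3 kcal/mol; what is counted is what the change of level does to a pair's gap, not the error of either level. This pair's gap moves by 1.5 kcal/mol, beyond the allowance of 1.2 kcal/mol; the order of the two holds, with the ethoxycarbonyl member the lower at M06-2X/def2-TZVP as at ωB97M-V/def2-TZVP.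

How often such an estimate holds was counted on some computed cases of the class; for further cases it may hold less often.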